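In `CN1[CH2:9][C:6](c2ccccc2Cl)=[C:5](C)[CH2:7]1>>Cn1[cH:9][c:6](-c2ccccc2Cl)[c:5](C)[cH:7]1.[H][H]`, what becomes of H9-C9, C7-H7 and H9-H7, the bonds that have to be broken and made? As drawn, from left to right, this step is a loss of dihydrogen from a five-membered ring (a 1,4-elimination across the ring).

Start with the reactant, `C[C:5]1=[C:6](c2ccccc2Cl)[CH2:9]N(C)[CH2:7]1`. What is it? It is a five-membered ring of one nitrogen and four carbons, and the nitrogen carries a methyl group. Go round the ring from that nitrogen and you meet C9, C6, C5 and C7, and then you are back at the nitrogen. C9 and C7 are the two methylene carbons, each bonded to the ring nitrogen. C6 and C5 share the ring's one double bond. What sits on those two? C6 bears a phenyl ring with a chlorine on the carbon next to the point of attachment, and C5 bears a methyl group.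

Now look at the hydrogens. H9 is one of the two hydrogens on C9, and H7 is one of the two on C7. Two bonds break: H9-C9 is lost, and C7-H7 is lost. One bond forms: H9-H7 is the new bond, and those two hydrogens leave as dihydrogen. What happens in the ring? None of its bonds breaks. C9-C6 rises to a double bond, C5-C7 rises to a double bond, and C6-C5 drops to a single bond. The methyl group on the nitrogen, the chlorinated phenyl ring and the methyl group on C5 all stay in place.

And what comes out beside dihydrogen? The pyrrole `C[c:5]1[cH:7]n(C)[cH:9][c:6]1-c1ccccc1Cl`, in which C9 and C7 each bear one hydrogen.

Both barriers are electronic energies in the gas phase, counted from the reactant at its lowest located minimum, on geometries from B3LYP-D3(BJ)/def2-SVP. This step's barrier reads 45.8 kcal/mol at B3LYP-D3(BJ)/def2-SVP and 47.0 kcal/mol at B3LYP-D3(BJ)/def2-TZVP, a move by +1.2 kcal/mol. The class's own record, 149 steps computed alike: a median move of +0.9 kcal/mol, eight of ten from +0.3 kcal/mol to +1.7 kcal/mol: this step lies inside that span. A next step of this class computed alike: its barrier at B3LYP-D3(BJ)/def2-SVP plus the class's median, give or take 0.8 kcal/mol, is what to expect at B3LYP-D3(BJ)/def2-TZVP: it held in eight of ten or more of these steps. This step's own sum, 46.7 kcal/mol, misses its barrier at B3LYP-D3(BJ)/def2-TZVP by 0.3 kcal/mol: within the allowance.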